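`c1ccc(O[C@@H:3]2[CH2:5][C:1](c3ccccc3)=[N:2]2)cc1>>c1ccc(O/[CH:3]=[N:2]\[C:1](c2ccccc2)=[CH2:5])cc1`

`c1ccc([C:1]2=[N:2][C@H:3](C3CC3)[CH2:5]2)cc1>>c1ccc([C:1](/[N:2]=[CH:3]\C2CC2)=[CH2:5])cc1`

Each of the two reactions drawn here, read from left to right, is a four-electron ring opening of a 1-azetine.

The single change between the two structures is the group on C3: the phenoxy member carries a phenoxy group there, bound through its oxygen, and the cyclopropyl member carries a cyclopropyl group, bound through a ring carbon. That group stands directly on a reacting atom, an atom that loses a bond in the ring opening. The rest of the two drawings is the same. Each reactant is a four-membered ring of three carbons and one nitrogen, with one carbon-nitrogen double bond in the ring and a phenyl group outside it. In the ring, C1 carries the phenyl group and is double-bonded to N2; N2 is joined to C3, which holds the varied group and one hydrogen; C5 is a methylene carbon lying between C3 and C1. In both reactions one bond breaks, C5-C3, and none forms. C5-C1 rises to a double bond, N2-C3 rises to a double bond, and C1-N2 drops to a single bond. Each product is an open chain with the atoms in the order C5, C1, N2, C3. C5 is now a methylene end, C1 still bears the phenyl group, and C3 still bears its hydrogen and the varied group: a phenoxy group in the product of the phenoxy member, a cyclopropyl group in the product of the cyclopropyl member.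

No lower barrier is named where the two lie within 1.0 kcal/mol; each structure is the one optimised in the gas phase, and the solvent model is laid on it by a single point; every barrier below is an electronic energy at B3LYP-D3(BJ)/def2-SVP; both members' barriers are counted from the reactant at its lowest located minimum. For the phenoxy member the barrier in the gas phase is 38.1 kcal/mol, for the cyclopropyl member it is 36.6 kcal/mol: the cyclopropyl member has the lower one, by 1.5 kcal/mol. The barriers in a conductor-like polarizable continuum model of toluene are 38.2 kcal/mol for the phenoxy member and 36.8 kcal/mol for the cyclopropyl member; between the two lies a gap of 1.4 kcal/mol, the cyclopropyl member being the lower. The barriers move by +0.1 kcal/mol for the phenoxy member and by +0.2 kcal/mol for the cyclopropyl member between the gas phase and the conductor-like model of toluene: the gap (the cyclopropyl member's barrier less the phenoxy member's) goes from -1.5 kcal/mol to -1.4 kcal/mol and so moves by 0.1 kcal/mol. With 399 pairs of 336 reactions of this class counted, the sizes of the moves have these medians: 0.2 kcal/mol for a barrier, 0.2 kcal/mol for a gap; for eight of ten gaps the move is 0.5 kcal/mol or less; where the gap is called in the gas phase, in 266 pairs, the order holds in the conductor-like model of toluene in 256, turns in none and is too close to call in 10; this pair is among those counted. When a further pair of the class is taken up, the gap in the gas phase carries over to the conductor-like model of toluene as it is, within 0.5 kcal/mol in eight cases of ten; a single barrier moves no further here than a gap: 0.2 kcal/mol in the median against 0.2 kcal/mol; what is counted is how the change of medium carries through a pair, not the error of the continuum model. This pair's gap moves by 0.1 kcal/mol, within the 0.5 kcal/mol that eight of ten keep; the order of the two holds, with the cyclopropyl member the lower in the gas phase as in the conductor-like model of toluene.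

How often such an estimate holds was counted on some computed cases of the class; for further cases it may hold less often.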